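Groups on the reacting atoms first, read straight off the drawing: `C/[N+:9]([CH2-:2])=[CH:4]/[C:6](C)=O.CO[CH:5]=[CH2:8]>>CO[C@@H:5]1[CH2:2][N:9](C)[C@H:4]([C:6](C)=O)[CH2:8]1`.

The step drawn here, read from left to right, is a 1,3-dipolar cycloaddition of an azomethine ylide to an alkene.

In `[CH2-:2]/[N+:9](C)=[CH:4]\[C:6](C)=O` the three atoms of the ylide are C2, N9 and C4. C2 is a methylene end with the formal negative charge. N9, in the middle, carries the formal positive charge and a methyl group. C4 is double-bonded to N9 and bears one hydrogen and an acetyl group, attached through its carbonyl carbon C6. The alkene `[CH2:8]=[CH:5]OC` is methyl vinyl ether: C5 bears the methoxy group and one hydrogen, and C8 is a methylene end. The product `CO[C@H:5]1[CH2:8][C@@H:4]([C:6](C)=O)[N:9](C)[CH2:2]1` is a neutral pyrrolidine, a five-membered ring with one nitrogen. Two new bonds appear on the product side: C4-C8 forms, joining the acetyl-bearing carbon to the methylene end of the alkene, and C2-C5 forms, joining the methylene end of the ylide to the methoxy-bearing carbon. C8-C5 drops to a single bond. The carbon-nitrogen double bond of the ylide is a single bond in the product, and both formal charges are gone. Nothing breaks outright. C8 links C4 and C5 in the ring, so the acetyl and methoxy groups stand on carbons one atom apart, and C4 and C5 are drawn as stereocentres.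

Each reaction energy is taken between the separate, relaxed molecules of the two sides; the energies are electronic, in the gas phase; the geometries come from B3LYP-D3(BJ)/def2-SVP and stay the same at both levels. For this step the calculation gives a reaction energy of -49.5 kcal/mol at M06-2X/def2-TZVP and of -53.9 kcal/mol at ωB97M-V/def2-TZVP: the reaction energy shifts by -4.4 kcal/mol. Among the 449 steps counted for this class, the shift has its median at -4.5 kcal/mol; -5.3 kcal/mol to -3.6 kcal/mol holds eight of ten; among those counted, this step lies inside that span. With a further step of this class in hand, its reaction energy at M06-2X/def2-TZVP less 4.5 kcal/mol stands for the one at ωB97M-V/def2-TZVP, usually to within 0.9 kcal/mol, as far as that span reaches from the median; the margin is on the shift between the two levels alone, not on how accurate either level is. This step by the rule: -49.5 kcal/mol less 4.5 kcal/mol comes to -54.0 kcal/mol, against -53.9 kcal/mol at ωB97M-V/def2-TZVP, 0.1 kcal/mol away, inside the margin.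

How often such an estimate holds was counted on some computed cases of the class; for further cases it may hold less often.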